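`C[N:8]=[N+:9]=[N-:3].C[C:5](C=O)=[CH2:7]`

What is the barrier of this step, given that one saddle point can be quoted as several different numbers?

The reacting atoms form a ring of five atoms, N8, N9, N3, C5 and C7, in the reaction `C[N:8]=[N+:9]=[N-:3].C[C:5](C=O)=[CH2:7]>>C[N:8]1[N:9]=[N:3][C@:5](C)(C=O)[CH2:7]1`. As drawn, from left to right, this step is a 1,3-dipolar cycloaddition of an azide to an alkene. N8 carries a methyl group, N3 is the terminal nitrogen, C7 is the methylene end of the double bond, and C5 carries a methyl group and a formyl group. Two bonds form, N8-C7 and N3-C5, and C7-C5 and N8-N9 each drop to a single bond. How high does the saddle point stand? What happens to that number when the kind of energy changes? And what happens when the count starts from another point?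

Unless something else is named, an energy here is an electronic energy at ωB97M-V/def2-TZVP on geometries from B3LYP-D3(BJ)/def2-SVP in the gas phase and a barrier is counted from the separated molecules. The bare electronic energy is the natural place to start, and here the step has a barrier of 18.2 kcal/mol at ωB97M-V/def2-TZVP//B3LYP-D3(BJ)/def2-SVP in the gas phase, in electronic energy, above the separated molecules. The first correction to consider is zero-point energy, and the step then has a barrier of 19.4 kcal/mol at ωB97M-V/def2-TZVP//B3LYP-D3(BJ)/def2-SVP in the gas phase, in electronic energy with zero-point energy, above the separated molecules. The enthalpy of activation is the difference in enthalpy between the transition state and the point from which the count starts. For this step the calculation places it as a barrier of 18.7 kcal/mol at ωB97M-V/def2-TZVP//B3LYP-D3(BJ)/def2-SVP in the gas phase, in enthalpy, above the separated molecules. The next kind of energy brings a barrier of 31.7 kcal/mol at ωB97M-V/def2-TZVP//B3LYP-D3(BJ)/def2-SVP in the gas phase, in free energy (harmonic, 1 atm), above the separated molecules. A separate treatment of the low modes brings a barrier of 32.1 kcal/mol at ωB97M-V/def2-TZVP//B3LYP-D3(BJ)/def2-SVP in the gas phase, in free energy (low modes after Grimme, 1 atm), above the separated molecules. The other standard state appears in two further values, a barrier of 29.8 kcal/mol at ωB97M-V/def2-TZVP//B3LYP-D3(BJ)/def2-SVP in the gas phase, in free energy (harmonic, 1 M), above the separated molecules and a barrier of 30.2 kcal/mol at ωB97M-V/def2-TZVP//B3LYP-D3(BJ)/def2-SVP in the gas phase, in free energy (low modes after Grimme, 1 M), above the separated molecules.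

From where is the barrier counted? The two partners also form a complex, and that minimum offers a second zero. Counting from there, the step has a barrier of 20.3 kcal/mol at ωB97M-V/def2-TZVP//B3LYP-D3(BJ)/def2-SVP in the gas phase, in electronic energy, above the complex of the two partners. The same zero serves for the next figure, a barrier of 23.0 kcal/mol at ωB97M-V/def2-TZVP//B3LYP-D3(BJ)/def2-SVP in the gas phase, in free energy (harmonic, 1 atm), above the complex of the two partners. How far apart do the two zeros lie? Counted from the complex of the two partners the barrier in electronic energy at B3LYP-D3(BJ)/def2-SVP in the gas phase is 4.5 kcal/mol higher than counted from the separated molecules. Keep basis-set superposition in mind: with a double-zeta basis, partners that sit close use each other's basis functions, so the complex and the saddle point both come out a few kcal/mol too low relative to the separated molecules.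

Where does the step lead? It ends at the closed ring `CN1C[C@@](C)(C=O)N=N1`. The step has a reaction energy of -20.2 kcal/mol at B3LYP-D3(BJ)/def2-SVP in the gas phase, in electronic energy, between the minima at the two ends of the path. The ring closure shows a reaction energy of -25.6 kcal/mol at ωB97M-V/def2-TZVP//B3LYP-D3(BJ)/def2-SVP in the gas phase, in electronic energy, between the minima at the two ends of the path.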